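`N#CC[N:6]=[N+:8]=[N-:5].CC[C:3]#[C:4]C`

Two bonds have to be made: N6-C3 forms and N5-C4 forms. No bond is marked as breaking outright. The partners are the azide `N#CC[N:6]=[N+:8]=[N-:5]` and the alkyne `CC[C:3]#[C:4]C`, and the whole change is written as `N#CC[N:6]=[N+:8]=[N-:5].CC[C:3]#[C:4]C>>CC[c:3]1[n:6](CC#N)[n:8][n:5][c:4]1C`.

What do the drawings say about the atoms involved? N6 is the azide nitrogen that carries the cyanomethyl group, N8 is the central nitrogen with the formal positive charge, and N5 is the terminal nitrogen with the formal negative charge. C3 is the alkyne carbon that bears the ethyl group, and C4 is the one that bears the methyl group. In the product `CC[c:3]1[n:6](CC#N)[n:8][n:5][c:4]1C` these atoms are joined into a ring of five members, with the ethyl-bearing carbon next to the substituted nitrogen.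

Three questions are open. How do the two new bonds stand relative to each other at the top of the climb? Where on the path does the top lie? And how high is it?

A word on terms comes ahead of any answer: by bond order is meant the Wiberg bond order in the IAO basis, by charge the IAO charge. For the energies, what follows is electronic energy at B3LYP-D3(BJ)/def2-SVP in the gas phase wherever nothing else is named, with each barrier counted from the complex of the two partners.

Does the change happen in one piece, or is there a pause along the way? According to the calculation, along the path the bonds change in one stage.

Where, then, is the highest point of the path? It turns out that the transition state comes at 28% of the stretch of the path in which the bonds change. The things to look at in the molecule there are the two gaps between the partners, from N6 to C3 and from N5 to C4, and the bond order that each gap already carries. The computed path has this: 28% into the stretch of the path in which the bonds change, the electronic energy at B3LYP-D3(BJ)/def2-SVP in the gas phase stands at 19.2 kcal/mol above the complex of the two partners; N6-C3 is 2.26 Å long (bond order 0.24), N5-C4 is 2.16 Å long (0.30).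

How do the two new bonds compare at that point? By the measure of the calculation, at the transition state, N5-C4 and N6-C3 are about equally far along. As for the place of the saddle point between the two ends, judged by how far the bond changes have come, the transition state is early.

How high is the climb? On the surface of the geometries the calculation finds a barrier in electronic energy above the complex of the two partners at B3LYP-D3(BJ)/def2-SVP in the gas phase that comes to 19.2 kcal/mol. A single-point energy on the same geometries yields a barrier in electronic energy above the complex of the two partners at ωB97M-V/def2-TZVP//B3LYP-D3(BJ)/def2-SVP in the gas phase that comes to 23.2 kcal/mol.

What remains is the product end of the path. There the things to look at are again the two distances and their bond orders, now inside the closing ring, and the energy relative to where the partners started. Near that end, 96% into the stretch of the path in which the bonds change, the electronic energy at B3LYP-D3(BJ)/def2-SVP in the gas phase stands at 47.7 kcal/mol below the complex of the two partners; N6-C3 is 1.47 Å long (bond order 1.13), N5-C4 is 1.39 Å long (1.24).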